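`C[C:8](=[O:7])[N:9](C)[CH:3]=O`

C3-O7 has to form and N9-C3 has to break in the reaction `C[C:8](=[O:7])[N:9](C)[CH:3]=O>>C/[C:8]([O:7][CH:3]=O)=[N:9]\C`. In this step, as in every member of its class, a carbon-oxygen bond forms, a carbon-nitrogen bond breaks, a carbon-nitrogen single bond becomes a double bond and a carbon-oxygen double bond becomes a single bond; the members are steps that start from one molecule, all from two public data sets and recomputed here. For the class it counts which bonds change and which of them share an atom, nothing else in the molecule; no member has more than 10 non-hydrogen atoms.

Reactant and product are isomers, each drawn neutral and without a ring. The reactant is built around the nitrogen N9, which bears three carbon substituents: a methyl group, the acetyl carbon C8 and the formyl carbon C3. C8 carries a methyl group and the doubly bonded oxygen O7. C3 carries a hydrogen and a doubly bonded oxygen of its own. Two carbonyl groups thus share N9, and the chain from O7 to C3 runs through C8 and N9. The formyl group is the unit that changes its point of attachment: N9-C3 breaks, C3-O7 forms, C8-O7 drops to a single bond and N9-C8 rises to a double bond. At the saddle point the reacting atoms C3, O7, C8 and N9 form a ring of four atoms. In the product O7 bridges C8 and C3 as the single-bonded oxygen of a formate ester, C8 bears the new double bond to N9, and N9 has the methyl group as its one remaining substituent.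

On geometries from B3LYP-D3(BJ)/def2-SVP throughout: electronic energies in the gas phase, with barriers from the minimum at the reactant end of the path. Between B3LYP/def2-SVP and B3LYP-D3(BJ)/def2-SVP this step's barrier moves by +1.2 kcal/mol: from 40.5 kcal/mol to 41.7 kcal/mol. The 122 steps of its class computed alike show +0.3 kcal/mol in the median for that change, eight of ten between -0.5 kcal/mol and +1.0 kcal/mol: this step lies over the upper end of that span. In the median the class hardly moves, by +0.3 kcal/mol: what matters is the allowance; for a next step of this class computed alike, add the class's median to its barrier at B3LYP/def2-SVP and allow 0.8 kcal/mol either way for the barrier at B3LYP-D3(BJ)/def2-SVP: in the class itself that held for eight of ten or more of the steps. Left as it stands, this step's 40.5 kcal/mol at B3LYP/def2-SVP lies 1.2 kcal/mol from its barrier at B3LYP-D3(BJ)/def2-SVP; the class's median added gives a sum of 40.8 kcal/mol, 0.9 kcal/mol away: outside the allowance. The 122 steps counted include this step.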